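What could the forecaster see, and what could it not? It had the drawn structures, the bonds that change, the level, the medium and the question; it had no number of the calculation. You start from the same place.

Here is the drawing: `O=[C:5](O)[NH2:8].C/[CH:6]=[CH:3]\N>>C[C@H:6]([C@H:3](N)[C:5](=O)O)[NH2:8]`. Partner A is `[NH2:8][C:5](=O)O`, which bears C5 and N8, and partner B is `C/[CH:6]=[CH:3]\N`, which bears C3 and C6. Read it with me, left to right. On the left C5 carries N8, along with a carbonyl oxygen and a hydroxyl group, while C3 and C6 share a double bond; C3 bears an amino group and C6 a methyl group. On the right C3-C5 and C6-N8 are new bonds, C5-N8 is lost and C3-C6 drops to a single bond. So two bonds form and one breaks.

What would you make of that with no computer at hand? The forecaster pictured a single motion through a ring of C3, C6, C5 and N8. It judged that ring electronically poorly matched. The forecaster assumed that no catalyst and no charge separation would relieve the mismatch. It thought C6 the electron-rich end of partner B and C3 the less nucleophilic end. That pairing would send electrophilic C5 to C3 and nucleophilic N8 to C6, and the forecaster reasoned that the substituents would then make matters worse. It expected the groups on C5 to help only by weakening the departing bond somewhat (a mistaken premise, since amide-type conjugation with the carbonyl strengthens that bond). The forecaster concluded that all this would push the barrier up. It expected every partial bond in the ring to have an intermediate length. It guessed a length for the forming C3-C5 and another for the breaking C5-N8. It reasoned that bond making and bond breaking would be roughly balanced, which would put the transition state centrally on the path.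

Now to the calculation. How long is the forming bond? The optimised structure has a C3-C5 distance of 1.84 Å at the transition state. The forecast of 2.05 Å for C3-C5 is 0.21 Å longer than the calculated value.

And the bond that has to go? Partner A starts with a C5-N8 distance of 1.35 Å at the reactant end of the path. The transition state has a C5-N8 distance of 1.52 Å at the transition state, and for this bond the forecast of 1.82 Å for C5-N8 is 0.30 Å longer than the calculated value. The third partial bond shows a C6-N8 distance of 2.08 Å.

Lengths are one measure, and you need a second one: by bond order is meant the Wiberg bond order in the IAO basis, by charge the IAO charge, at B3LYP-D3(BJ)/def2-SVP. How far has each bond come? The transition state carries a C3-C5 bond order of 0.53 at the transition state, a C6-N8 bond order of 0.37 and a C5-N8 bond order of 0.84. C3-C5 has made 58% of its change in bond order. C6-N8 has made 35% of its change in bond order, and C5-N8 has made 32% of its change in bond order. The three forming and breaking bonds have made 41% of their change in bond order on average. As to the look of the transition state, the blind forecast that the transition state would be central holds: this is a central transition state. The path runs in one stage.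

Before the energies, what do the frontier orbitals offer? The gap from the HOMO of partner B to the LUMO of partner A at B3LYP-D3(BJ)/def2-SVP, 6.5 eV, is smaller than the gap from the HOMO of partner A to the LUMO of partner B at B3LYP-D3(BJ)/def2-SVP, 8.8 eV.

Now the energy, and the convention comes with it: unless something else is named, an energy here is an electronic energy at ωB97M-V/def2-TZVP on geometries from B3LYP-D3(BJ)/def2-SVP in the gas phase, and a barrier is counted from the complex of the two partners. The step as a whole comes with a 2.6 kcal/mol reaction energy in electronic energy between the minima at the two ends of the path at ωB97M-V/def2-TZVP//B3LYP-D3(BJ)/def2-SVP in the gas phase. What goes into the climb? The 42.8 kcal/mol of electronic energy to distort partner A, the 19.8 kcal/mol of electronic energy to distort partner B and the electronic interaction energy of -2.9 kcal/mol between them add up to the barrier of 59.7 kcal/mol in electronic energy above the separated molecules at B3LYP-D3(BJ)/def2-SVP in the gas phase.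

Last comes the height you came for. The calculation gives a 70.9 kcal/mol barrier in electronic energy above the complex of the two partners at ωB97M-V/def2-TZVP//B3LYP-D3(BJ)/def2-SVP in the gas phase, and the blind forecast of 54.0 kcal/mol for the barrier in electronic energy above the complex of the two partners at ωB97M-V/def2-TZVP//B3LYP-D3(BJ)/def2-SVP in the gas phase lies 16.9 kcal/mol under the calculated value.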